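Which bonds have to be made and broken in `NC(=O)/[C:2](=[CH:3]/[CH:5]=[CH2:8])[CH:9]=[CH2:6]>>NC(=O)[C:2]1=[CH:9][CH2:6][CH2:8][CH:5]=[CH:3]1`, and between which labelled atoms? One bond has to be made, C8-C6, joining the two ends of the carbon chain, and no bond breaks outright. The step drawn here, read from left to right, is a 6 pi electrocyclic ring closure.

The reactant `[CH2:8]=[CH:5]/[CH:3]=[C:2](\[CH:9]=[CH2:6])C(N)=O` is an open chain of six carbons, running C6, C9, C2, C3, C5, C8, with its three double bonds drawn in alternation: C9-C6, C3-C2 and C8-C5. The two remaining links of the chain, C2-C9 and C5-C3, are drawn as single bonds. The two reacting ends, C6 and C8, are methylene carbons, each bearing two hydrogens and no other substituent. C9, C3 and C5 each carry one hydrogen. C2 carries none: its third neighbour is the carbon of a primary amide group, the one substituent on the chain, and that group stands apart from the list of bonds that change. No hydrogen moves from one carbon to another in this step.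

The new bond C8-C6 closes the ring. C9-C6 drops to a single bond, C3-C2 drops to a single bond and C8-C5 drops to a single bond. C2-C9 rises to a double bond and C5-C3 rises to a double bond. The product `NC(=O)[C:2]1=[CH:9][CH2:6][CH2:8][CH:5]=[CH:3]1` is a six-membered ring, a cyclohexadiene, in which C6 and C8 are neighbouring ring methylene carbons and C2 bears the amide group as a ring member of the new C2-C9 double bond.

Electronic energies in the gas phase, barriers from the reactant at its lowest located minimum; both levels on geometries from B3LYP-D3(BJ)/def2-SVP. From B3LYP-D3(BJ)/def2-SVP to ωB97M-V/def2-TZVP this step's barrier goes from 25.8 kcal/mol to 28.0 kcal/mol: by +2.2 kcal/mol. That move has a median of +1.8 kcal/mol in its class (171 steps computed alike) and runs from +1.0 kcal/mol to +3.1 kcal/mol in eight of ten: this step lies inside that span. The barrier at B3LYP-D3(BJ)/def2-SVP with the class's median added came within 1.3 kcal/mol of the barrier at ωB97M-V/def2-TZVP in eight of ten or more of these steps: allow for as much on a next step of the class. For this step too the sum came within the allowance: 27.6 kcal/mol, 0.4 kcal/mol from its barrier at ωB97M-V/def2-TZVP.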